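`[H]/N=C(\N)[C:4](=O)[CH2:2][CH2:6][CH3:8]`

From the drawing: C4 is a ketone carbon. It bears the oxygen, on one side a carbon with an imine nitrogen and an amino group, and on the other side a propyl chain. Along that chain C2 is the methylene group bonded to C4, C6 is the next methylene group, and C8 is the terminal methyl group. The reaction as drawn: `[H]/N=C(\N)[C:4](=O)[CH2:2][CH2:6][CH3:8]>>[CH2:2]=[CH2:6].[H]/N=C(\N)[C:4](=O)[CH3:8]`. A carbon-carbon bond forms, two carbon-carbon bonds break and a carbon-carbon single bond becomes a double bond: this step and the other members of its class, steps that start from one molecule, taken from two public data sets and computed anew, share this pattern of bonds. In the steps of one class the same bonds change and the same ones share an atom; the members have at most 10 non-hydrogen atoms. The reactant is one open-chain ketone; the products are two molecules. Now the same change on the labelled atoms. C2-C4 breaks, which detaches the chain from the ketone carbon. C6-C8 breaks, which parts the methyl group from C6. C8-C4 forms. C2-C6 rises to a double bond. At the saddle point the reacting atoms make a ring of four atoms, with C4, C2, C6 and C8 in that order round it. The new double bond gives ethylene, `[CH2:2]=[CH2:6]`, with C2 and C6 as its methylene ends. C4 now bears C8 as a methyl group, in the methyl ketone `[H]/N=C(\N)C(C)=O`. The two barriers are taken from the minimum at the reactant end of the path; one level serves throughout, B3LYP-D3(BJ)/def2-SVP in the gas phase, for geometries and harmonic frequencies too; in this class one molecule passes through the saddle point. To the electronic barrier is added the change in zero-point energy, the energy that a molecule's vibrations keep even at absolute zero. This step's barrier: 94.4 kcal/mol in electronic energy, 91.5 kcal/mol with zero-point energy; the correction is -2.9 kcal/mol. Over 406 counted steps of the class: a median correction of -2.8 kcal/mol, -3.8 kcal/mol to -2.0 kcal/mol for four in five; this step's correction lies inside that range. An estimate for a further step of the class: its electronic barrier with 2.8 kcal/mol taken off, give or take 1.0 kcal/mol; at least four counted steps in five bear that out. On this step the rule predicts 91.6 kcal/mol, the calculation finds 91.5 kcal/mol, 0.1 kcal/mol away, inside the margin.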